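Reading this as someone who would have to make these rings, I start with what hangs on the reacting atoms. In the nitrone `C/[CH:2]=[N+:8](/C)[O-:4]`, C2 carries a methyl group and a hydrogen and is double-bonded to N8. N8 carries a methyl group of its own and the oxygen O4. In the alkyne `CC(=O)OCC[C:6]#[CH:5]`, the triple bond joins C5, which carries only a hydrogen, to C6, which carries a two-carbon chain ending in the ester group.

C2 and O4 are the two ends of the nitrone that must find the alkyne, and C5 and C6 are the two places they can go, so the ring can close in two ways. One way runs `C/[CH:2]=[N+:8](/C)[O-:4].CC(=O)OCC[C:6]#[CH:5]>>CC(=O)OCC[C:6]1=[CH:5][O:4][N:8](C)[C@H:2]1C`. On this substituted carbon at carbon path, C2-C6 forms and O4-C5 forms. The ring in `CC(=O)OCC[C:6]1=[CH:5][O:4][N:8](C)[C@H:2]1C` therefore has the chain-bearing carbon bonded to C2, which keeps its methyl group. The other way leads to `CC(=O)OCC[C:6]1=[CH:5][C@H:2](C)[N:8](C)[O:4]1`. On this substituted carbon at oxygen path, C2-C5 forms and O4-C6 forms, so the chain-bearing carbon ends up bonded to O4. Each product is a five-membered ring holding O4, N8, C2, C5 and C6, and C2-N8 drops to a single bond and C5-C6 to a double bond on both paths.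

From the drawings alone, the forecaster reasoned that the ester group would be too remote from the triple bond to do much. It expected O4 to pair best with the substituted carbon C6, and C2 to pair with the open terminal carbon C5. The forecaster thought that on the other path the methyl group on C2 and the chain on C6 would get in each other's way at the new carbon-carbon bond, and that O4 would find the bare C5 a poorer partner. The forecaster expected that the substituted carbon at oxygen path would have the lower barrier. The forecaster judged that the gap between the two barriers should be clear but not dramatic.

The level is ωB97M-V/def2-TZVP//B3LYP-D3(BJ)/def2-SVP in the gas phase, the energies are given in electronic energy and a barrier is counted from the separated molecules, unless something else is named. Turning to the two barriers, the blind forecast that the substituted carbon at oxygen path would have the lower barrier holds: the barrier in electronic energy above the separated molecules at ωB97M-V/def2-TZVP//B3LYP-D3(BJ)/def2-SVP in the gas phase on the substituted carbon at carbon path, 14.8 kcal/mol, is higher than that on the substituted carbon at oxygen path, 12.3 kcal/mol. The blind forecast of 2.0 kcal/mol for the gap by which the substituted carbon at oxygen path would lie below the other, both barriers taken in electronic energy above the separated molecules at ωB97M-V/def2-TZVP//B3LYP-D3(BJ)/def2-SVP in the gas phase, came out 0.5 kcal/mol too small, which counts as a hit.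

Setting the two paths side by side in the calculation, the barrier in electronic energy above the separated molecules at ωB97M-V/def2-TZVP//B3LYP-D3(BJ)/def2-SVP in the gas phase of the substituted carbon at oxygen path lies 2.5 kcal/mol below that of the substituted carbon at carbon path. The substituted carbon at oxygen path is favoured over the substituted carbon at carbon path, of the paths computed.

Now for the saddle points themselves, where bond orders are Wiberg bond orders in the IAO basis and charges are IAO charges, at B3LYP-D3(BJ)/def2-SVP. At each one the reacting atoms form a ring of five atoms. The optimised structures have lengths of 2.18 Å for C2-C6 and 2.08 Å for O4-C5 at the transition state of the substituted carbon at carbon path, and lengths of 2.16 Å for C2-C5 and 2.14 Å for O4-C6 at the transition state of the substituted carbon at oxygen path. How far along is each path at this point? The transition state is early in both paths.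

Next comes the question of where the charge sits. At the nitrone oxygen, the charge on O4 at the transition state of the substituted carbon at carbon path, -0.43 e, is more positive than that at the transition state of the substituted carbon at oxygen path, -0.46 e. At the nitrone carbon, the charge on C2 at the transition state of the substituted carbon at carbon path, -0.03 e, and that at the transition state of the substituted carbon at oxygen path, -0.02 e, are about the same. The alkyne carbons carry a charge of -0.16 e on C5 at the transition state of the substituted carbon at carbon path and a charge of -0.10 e on C6. The same two carbons carry a charge of -0.28 e on C5 at the transition state of the substituted carbon at oxygen path and a charge of 0.02 e on C6.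

At the product end, the reaction energy in electronic energy between the separate, relaxed molecules of the two sides at ωB97M-V/def2-TZVP//B3LYP-D3(BJ)/def2-SVP in the gas phase on the substituted carbon at oxygen path, -50.7 kcal/mol, is lower than that on the substituted carbon at carbon path, -47.0 kcal/mol. As a final check on the barriers, the barrier in electronic energy above the separated molecules at B3LYP-D3(BJ)/def2-SVP in the gas phase on the substituted carbon at oxygen path, 5.6 kcal/mol, is lower than that on the substituted carbon at carbon path, 9.4 kcal/mol.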